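To make and break in `COC(OC)[N:3]=[C:4]=[N:7]C.C[C:6](=[O:5])[OH:10]>>COC(OC)/[N:3]=[C:4](/[NH:7]C)[O:5][C:6](C)=[O:10]`: N7-H10 forms, C4-O5 forms, O10-H10 breaks. Two molecules go in. `COC(OC)[N:3]=[C:4]=[N:7]C` is the carbodiimide, with C4 as its central carbon, drawn with double bonds to both N3 and N7. `C[C:6](=[O:5])[OH:10]` is acetic acid: C6 is the carboxyl carbon, O5 its carbonyl oxygen, O10 its hydroxyl oxygen, and H10 the hydrogen on O10. One molecule comes out, `COC(OC)/[N:3]=[C:4](/[NH:7]C)[O:5][C:6](C)=[O:10]`.

The step drawn here, read from left to right, is an addition of a carboxylic acid to a carbodiimide over a ring of six, giving the O-acylisourea.

Keep the bookkeeping straight, atom by atom. H10 starts on O10 of the acid and ends on N7 of the carbodiimide. O5 ends up bonded to both C4 and C6, as the bridging oxygen of the product. The two oxygens of the acid swap roles as drawn: C6-O10 rises to a double bond, and O5-C6 drops to a single bond. So O10, which has given up its hydrogen, is the carbonyl oxygen of the product. On the carbodiimide side, N7-C4 drops to a single bond. N7 ends up with three neighbours: the former H10, its methyl group and C4. Count again for the notes: two bonds form and one breaks, and the other drawn changes are changes of bond order between atoms that stay joined.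

Now what sits on the reacting atoms, as drawn. N7 carries a methyl group. N3, the second nitrogen on C4, carries a dimethoxymethyl group: one carbon bearing a hydrogen and two methoxy groups, joined directly to N3. So the two ends of the carbodiimide are unlike, and the drawn step puts H10 on N7, the nitrogen with the methyl group, while N3 takes on no new atom. In the reactant, C4 has just its two nitrogens as neighbours; in the product it has three, N3, N7 and O5. C6 carries a methyl group on both sides of the arrow, and in the product that methyl and C6 make up the acetyl group on O5. The methoxy groups take no part in the drawn bond changes. No atom carries a formal charge on either side.

A bond's progress is the share made of its change in Wiberg bond order from end to end of the path; the energies, electronic, in the gas phase, at B3LYP-D3(BJ)/def2-SVP, count from the complex of the two partners. 15.7 kcal/mol is the barrier, -7.0 kcal/mol the reaction energy. At the saddle point N7-H10 measures 1.18 Å (bond order 0.53), C4-O5 measures 2.08 Å (bond order 0.24) and O10-H10 measures 1.32 Å (bond order 0.33). The 47 steps of its class, computed alike, have a median of 48% for how far the three forming and breaking bonds have come at the saddle point, and eight of ten lie between 43% and 51%; here it is 47% on the mean: this step lies inside that span. These steps split at their median reaction energy, -5.9 kcal/mol: the more downhill half has its saddle points at a median of 47%, the other half at 50%: in this class the bonds have come less far at the saddle points of the more downhill steps; this step is of the more downhill half. Three classes computed alike, in the order of their median reaction energies, each with that median and with the median of how far the bonds have come at its saddle points: a 1,3-dipolar cycloaddition of a nitrile ylide to an imine, 35 steps: -56.2 kcal/mol, 26%; a Diels-Alder reaction of a 2-pyrone with an alkyne, 375 steps: -32.2 kcal/mol, 33%; this step's class, 47 steps: -5.9 kcal/mol, 48%. Within 5 points of the median of this step's class: there lie eight of ten or more of its steps, and so much a next step of the class has to allow for; less far the more downhill that next step is.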